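The forecaster could see the two drawn molecules, the list of bonds that change, and the level and medium of the calculation; it saw no energy, no length and no bond order. The step itself is `N/[CH:8]=[CH:6]/[OH:2].C[CH:3]=[CH2:1]>>C[CH:3]([CH3:1])[CH:8](N)[CH:6]=[O:2]`. To name the two molecules, partner A is `N/[CH:8]=[CH:6]/[OH:2]`, which bears O2, H2, C6 and C8, and partner B is `[CH2:1]=[CH:3]C`, which bears C1 and C3. As drawn, the hydroxyl hydrogen H2 leaves O2 and ends on the terminal carbon of the alkene: O2-H2 breaks and C1-H2 forms. C8 carries the amino group, and the new bond C8-C3 forms to the internal alkene carbon. The reacting atoms O2, H2, C1, C3, C8 and C6 can close a ring of six, and the product `CC(C)C(N)C=O` carries an aldehyde group where the hydroxyl carbon stood.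

From these structures the forecaster pictured a single cyclic transfer of the ene type. It reasoned, mistakenly, that the amino group would push density toward C8 and make that carbon the attacking end; the amino group in fact enriches the far carbon, C6, and it is the hydroxyl that pushes density toward C8. The forecaster argued that the alkene has no group to take up such density, so the barrier should be of the size it thought typical for ene reactions of simple alkenes. It expected the hydrogen to stand roughly midway between oxygen and carbon, with the bond to oxygen stretched beyond its normal length. The carbon-carbon contact should still be long in the forecaster's view. The forecaster judged that the step would release energy, and it weighed that drive against the poor electronic match to guess a central transition state.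

The geometry of the saddle point comes next. The calculation gives lengths of 1.33 Å for C1-H2 and 2.41 Å for C8-C3 and 1.26 Å for O2-H2 at the transition state. For reference, the path starts with O2-H2 at 0.97 Å at the reactant end of the path and ends with C8-C3 at 1.54 Å at the product end of the path. On how far each bond has changed a convention is needed: the charges are IAO charges and the bond orders are of Wiberg's kind, in the IAO basis, at B3LYP-D3(BJ)/def2-SVP. By that count, O2-H2 has made 52% of its change in bond order at the transition state, and C1-H2 has made 48% of its change in bond order. For the carbon-carbon bond, C8-C3 has made 28% of its change in bond order. The calculation also finds that the path has a single stage, with a synchronicity of 0.83 at the transition state.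

The height of the saddle point is the remaining question, and again a convention comes with it: unless something else is named, an energy here is an electronic energy at ωB97M-V/def2-TZVP on geometries from B3LYP-D3(BJ)/def2-SVP in the gas phase, and a barrier is counted from the separated molecules. The calculation gives a 22.3 kcal/mol barrier in electronic energy above the separated molecules at ωB97M-V/def2-TZVP//B3LYP-D3(BJ)/def2-SVP in the gas phase. Across the three levels applied to this geometry, the same saddle point gives a barrier in electronic energy above the separated molecules in the gas phase of 13.3 kcal/mol at B3LYP-D3(BJ)/def2-SVP, 22.0 kcal/mol at M06-2X/def2-TZVP and 22.3 kcal/mol at ωB97M-V/def2-TZVP.

The verdicts can now be taken item by item. On the energy, the blind forecast of 31.0 kcal/mol for the barrier in electronic energy above the separated molecules at ωB97M-V/def2-TZVP//B3LYP-D3(BJ)/def2-SVP in the gas phase came out 8.7 kcal/mol too high. On the carbon-carbon distance, the blind forecast of 2.15 Å for C8-C3 at the transition state came out 0.26 Å too short. On the bond from oxygen to the migrating hydrogen, the forecast of 1.25 Å for O2-H2 came out 0.01 Å too short, which counts as a hit. On the place of the saddle point along the path, the blind forecast that the transition state would be central holds: the saddle point is central.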